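In the dipole `[CH2:8]=[N+:6](C)[N-:3]C(=O)CC` the acyl group sits on N3 and a methyl group on N6, next to the methylene end C8; in the alkyne `[CH:2]#[C:1]C` a methyl group sits on C1 and C2 carries a hydrogen. The step `CCC(=O)[N-:3][N+:6](C)=[CH2:8].C[C:1]#[CH:2]>>CCC(=O)[N:3]1[N:6](C)[CH2:8][CH:2]=[C:1]1C` forms two bonds, C8-C2 and N3-C1. Each product holds a five-membered ring. The second member replaces the methyl group on C1 by a methylthio group, with the alkyne `C#CSC` and the same dipole. The varied group thus stands on an atom that gains a bond, and in the second member sulfur is joined directly to that atom.

The forecaster judged a methyl group on C1 a mild donor. A sulfur lone pair should conjugate with the triple bond and should polarize it to suit the dipole. The forecaster reasoned that C2 would reach toward the electrophilic C8 and that sulfur would stabilize positive character on C1 until N3 closed the ring. It argued that sulfur would also make the alkyne a better partner in both directions of orbital interaction. The cost of polarizing the alkyne was thought to take back part of the gain. The forecaster expected the methylthio member to have the lower barrier, and it guessed a definite size for the gap.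

The level is ωB97M-V/def2-TZVP//B3LYP-D3(BJ)/def2-SVP in the gas phase, the energies are given in electronic energy and a barrier is counted from the separated molecules, unless something else is named. The blind forecast that the methylthio member would have the lower barrier holds: the barrier in electronic energy above the separated molecules at ωB97M-V/def2-TZVP//B3LYP-D3(BJ)/def2-SVP in the gas phase for the methylthio member, 11.2 kcal/mol, is lower than that for the methyl member, 13.7 kcal/mol. As to the size of the difference, the blind forecast of 2.0 kcal/mol for the gap by which the methylthio member would lie below the other, both barriers taken in electronic energy above the separated molecules at ωB97M-V/def2-TZVP//B3LYP-D3(BJ)/def2-SVP in the gas phase, came out 0.5 kcal/mol too small, which counts as a hit. In the calculation, the barrier in electronic energy above the separated molecules at ωB97M-V/def2-TZVP//B3LYP-D3(BJ)/def2-SVP in the gas phase of the methylthio member lies 2.5 kcal/mol below that of the methyl member.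

The transition states come next, and by bond order is meant the Wiberg bond order in the IAO basis, by charge the IAO charge, at B3LYP-D3(BJ)/def2-SVP. The transition state is early in both members. The methylthio group stands on C1. The bond to ask about next is N3-C1, and then C8-C2 at the other end of the alkyne. For these two bonds and the atoms around them, the two members are about the same in the share of its change in bond order that C8-C2 has made, the share of its change in bond order that N3-C1 has made, the charge on C8, the charge on N3 and the charge on C2, all at the transition state. Within the methylthio member, at the transition state of the methylthio member, N3-C1 is less advanced than C8-C2. At the atom that carries the varied group, the charge on C1 at the transition state of the methylthio member, -0.17 e, is more negative than that at the transition state of the methyl member, 0.03 e. At the end of the step, with the ring closed, the reaction energy in electronic energy between the separate, relaxed molecules of the two sides at ωB97M-V/def2-TZVP//B3LYP-D3(BJ)/def2-SVP in the gas phase for the methyl member, -63.0 kcal/mol, and that for the methylthio member, -62.0 kcal/mol, are about the same. On the level of the optimised geometries, the barrier in electronic energy above the separated molecules at B3LYP-D3(BJ)/def2-SVP in the gas phase for the methylthio member, 5.5 kcal/mol, is lower than that for the methyl member, 8.6 kcal/mol.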